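The forecaster thought of a name for the step as soon as it saw the structures. Here they are: `c1coc(/[C:9](=[CH:1]\COC[CH:3]=[CH2:8])[CH:5]=[CH2:6])n1>>c1coc([C:9]2=[CH:5][CH2:6][CH2:8][C@@H:3]3COC[C@H:1]32)n1`. The step drawn here, read from left to right, is an intramolecular Diels-Alder reaction.

What can you read off the drawing? C9 carries the oxazole ring. C1 is double-bonded to C9, and C9 is joined to C5, which is double-bonded to the terminal carbon C6. That conjugated unit is your diene. The dienophile is the terminal vinyl group, C3-C8. How are the two parts tied together? By three atoms running from C1 to C3: a methylene, the ether oxygen and a second methylene.

Now follow the bonds. Two bonds form, C1-C3 and C6-C8. C9-C5 rises to a double bond. C1-C9 drops to a single bond, and so do C5-C6 and C3-C8. The product therefore has a six-membered carbon ring with one double bond, fused to a five-membered ring that holds the oxygen. The oxazole ring stays on C9. The shape of the transition state on this path is trans: the two rings meet at a reacting carbon-carbon bond, and the two atoms on its carbons that lie in neither ring are on opposite sides of that bond.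

How high should the barrier be? The forecaster reasoned that the barrier should be that of a plain thermal cycloaddition because neither partner carried a strong donor or acceptor. It thought the tether would reduce the entropic cost. It also expected the trans-fused five-membered ring to add to the cost of this transition state.

And the two new bonds, how long should they be at the saddle point? The forecaster argued that the tether pulled C1 and C3 together and that C1 stood next to the substituted C9. It expected C1-C3 to be the shorter of the two and C6-C8 to be the distal bond that trailed. It judged that both distances would suit a concerted transition state, and it concluded that this transition state would be central.

Now you can open the calculation. The path has a single stage, and its saddle point has a single imaginary frequency of 439i cm-1. Before any energy, you need the convention: unless something else is named, barriers are counted from the minimum at the reactant end of the path and given in free energy (low modes after Grimme, 1 atm), in the gas phase, at ωB97X-D/def2-TZVP//B3LYP-D3(BJ)/def2-SVP. So how high is the climb? The calculation arrives at a barrier of 26.3 kcal/mol at ωB97X-D/def2-TZVP//B3LYP-D3(BJ)/def2-SVP in the gas phase, in free energy (low modes after Grimme, 1 atm), above the minimum at the reactant end of the path. The blind forecast of 27.0 kcal/mol for the barrier in free energy (low modes after Grimme, 1 atm) above the minimum at the reactant end of the path at ωB97X-D/def2-TZVP//B3LYP-D3(BJ)/def2-SVP in the gas phase came out 0.7 kcal/mol too high, which counts as a hit. The whole path, from one end to the other, comes to a reaction energy of -35.5 kcal/mol at ωB97X-D/def2-TZVP//B3LYP-D3(BJ)/def2-SVP in the gas phase, in free energy (low modes after Grimme, 1 atm), between the minima at the two ends of the path.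

Turn next to the geometry, one new bond at a time. For the bond that closes across the tether, the optimised structure has a C1-C3 distance of 2.15 Å at the transition state. The forecast of 2.15 Å for C1-C3 came out exactly right, which counts as a hit. At the other terminus of the diene, you find a C6-C8 distance of 2.36 Å. The forecast of 2.30 Å for C6-C8 came out 0.06 Å too short, which counts as a hit. Where do these two bonds finish? The path closes with a C1-C3 distance of 1.53 Å at the product end of the path and a C6-C8 distance of 1.54 Å. What moves in the saddle-point vibration? C1-C3 makes up 44% of the stretching of the two forming bonds in the imaginary mode, and C6-C8 makes up 56% of the stretching of the two forming bonds in the imaginary mode.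

One more convention comes in here: by bond order is meant the Wiberg bond order in the IAO basis, by charge the IAO charge, at B3LYP-D3(BJ)/def2-SVP. Take the new bonds again: the bond order of C1-C3 at the transition state, 0.36, and that of C6-C8, 0.32, are about the same. Around the diene, the computed structure has a C1-C9 bond order of 1.39 at the transition state and a C5-C6 bond order of 1.58, with a C9-C5 bond order of 1.29 between them. The dienophile shows a C3-C8 bond order of 1.53. Where does that leave the saddle point on the way from reactant to product? C1-C3 stands at 37% of its change in bond order, and C6-C8 stands at 32% of its change in bond order. On average the two forming bonds stand at 34% of their change in bond order. The blind forecast that the transition state would be central does not hold: the transition state is early.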